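What meets the eye in `C/[C:8](=[CH:9]/[CH:6]=[N:4]/c1ccco1)[O:2][SiH:3](C)C>>C[C:8](/[CH:9]=[CH:6]\[N:4](c1ccco1)[SiH:3](C)C)=[O:2]` is the silyl group, bonded to O2 in the left structure and to N4 in the right. The forecaster thought of that group moving across the conjugated chain. As drawn, from left to right, this step is a 1,5-shift of a silyl group from oxygen to nitrogen. As drawn, O2-Si3 breaks and N4-Si3 forms. C8-O2 and C6-C9 rise to double bonds, while C9-C8 and N4-C6 drop to single bonds.

The forecaster reasoned that silicon can expand its coordination. It pictured a five-coordinate silicon between O2 and N4. Such bonding should leave both partial bonds long yet strongly bonding, and it should hold the barrier down. The forecaster also reasoned that the furyl group would make N4 a weaker nucleophile and would raise the barrier somewhat. The forecaster judged the silicon-oxygen bond to be stronger than the silicon-nitrogen bond, so it expected the product side to lie uphill. The forecaster reasoned that an uphill step places the transition state toward the product, and it concluded that the saddle point would be late. It expected the new bond to nitrogen to stand closer to its final length than the breaking bond to oxygen would stand to its starting length. It expected O2-Si3 to be somewhat longer than N4-Si3 at the saddle point.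

Energies come next. Unless something else is named, an energy here is an electronic energy at ωB97M-V/def2-TZVP on geometries from B3LYP-D3(BJ)/def2-SVP in the gas phase, and a barrier is counted from the minimum at the reactant end of the path. For the step as a whole the calculation gives a reaction energy of 3.4 kcal/mol in electronic energy between the minima at the two ends of the path at ωB97M-V/def2-TZVP//B3LYP-D3(BJ)/def2-SVP in the gas phase. On the way there the path crosses a 7.0 kcal/mol barrier in electronic energy above the minimum at the reactant end of the path at ωB97M-V/def2-TZVP//B3LYP-D3(BJ)/def2-SVP in the gas phase. The blind forecast of 25.0 kcal/mol for the barrier in electronic energy above the minimum at the reactant end of the path at ωB97M-V/def2-TZVP//B3LYP-D3(BJ)/def2-SVP in the gas phase lies 18.0 kcal/mol over the calculated value.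

The saddle point itself has a single imaginary frequency of 108i cm-1. On the nitrogen side, the path ends with N4-Si3 measuring 1.85 Å at the product end of the path, and the optimised saddle point has N4-Si3 measuring 2.08 Å at the transition state. The forecast of 2.02 Å for N4-Si3 is 0.06 Å shorter than the calculated value and counts as a hit. On the oxygen side, the path starts with O2-Si3 measuring 1.71 Å at the reactant end of the path, and the saddle point has O2-Si3 measuring 1.87 Å at the transition state. The forecast of 2.08 Å for O2-Si3 is 0.21 Å longer than the calculated value. The forecast that O2-Si3 would be longer than N4-Si3 at the saddle point does not hold: O2-Si3 is the shorter of the two.

Lengths alone leave open how far each bond has travelled, and for that the electron count between the atoms is the measure. The bond orders are of Wiberg's kind, in the IAO basis and the charges are IAO charges, at B3LYP-D3(BJ)/def2-SVP. The two bonds to silicon show an N4-Si3 bond order of 0.46 at the transition state and an O2-Si3 bond order of 0.48. Along the chain, the carbon-carbon bonds show a C6-C9 bond order of 1.34 and a C9-C8 bond order of 1.40. The two bonds to the heteroatoms show a C8-O2 bond order of 1.33 and an N4-C6 bond order of 1.47. Silicon itself carries 1.15 e on Si3 at the reactant end of the path and 1.08 e on Si3 at the transition state. Of the stretching of the two forming and breaking bonds in the imaginary mode, N4-Si3 makes up 69%. The motion across the saddle point goes with a synchronicity of 0.76 at the transition state. N4-Si3 stands at 60% of its change in bond order at the transition state. O2-Si3 stands at 37% of its change in bond order. On average the two forming and breaking bonds stand at 49% of their change in bond order. As to where the saddle point stands on the path, the blind forecast that the transition state would be late does not hold: the saddle point is central.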